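Bonds to make and break, named by label, read straight off the drawing: `COC(OC)[C:1](=[CH2:6])[N-:8][N+:4]#[C:3]c1ccccc1>>COC(OC)[C:1]1=[N:8][N:4]=[C:3](c2ccccc2)[CH2:6]1`. As drawn, from left to right, this step is a 1,5-electrocyclisation of an N-vinyl nitrile imine. C3-C6 forms, and it is the one new bond; no link between two atoms of the reactant is gone on the product side. The other drawn changes are changes of bond type among atoms that stay bonded to each other.

The reactant `[CH2:6]=[C:1]([N-:8][N+:4]#[C:3]c1ccccc1)C(OC)OC` is an open chain. C6 is a terminal methylene carbon, double-bonded to C1. C1 also carries a dimethoxymethyl group and is singly bonded to N8. N8 bears the formal negative charge and is bonded to N4, which bears the formal positive charge. N4 is triple-bonded to C3, and C3 carries a phenyl ring. C6 and C3 are the two ends of this stretch of atoms.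

The product `COC(OC)[C:1]1=[N:8][N:4]=[C:3](c2ccccc2)[CH2:6]1` is a neutral five-membered ring with two adjacent nitrogens. The new ring holds C1, N8, N4, C3 and C6, with the phenyl ring and the dimethoxymethyl group as its two substituents. C1-C6 drops to a single bond. N8-C1 rises to a double bond. C3-N4, triple in the reactant, is a double bond in the product. The formal charges on N8 and N4 are gone. C6 is now the ring methylene, flanked by C1 and C3, and each of these two substituted carbons has a ring double bond to nitrogen.

The energies are electronic, in the gas phase; one set of geometries, optimised at B3LYP-D3(BJ)/def2-SVP, serves both levels; by reaction energy is meant the difference between the reactant and the product, each at its lowest located minimum. The reaction energy of this step is -44.7 kcal/mol at M06-2X/def2-TZVP, -51.7 kcal/mol at ωB97M-V/def2-TZVP; that is a shift of -7.0 kcal/mol. Among the 133 steps counted for this class, the median shift is -5.8 kcal/mol, with eight of ten between -6.5 kcal/mol and -5.1 kcal/mol; this step is among those counted and lies under that span. With a further step of this class in hand, the reaction energy at ωB97M-V/def2-TZVP is estimated as the one at M06-2X/def2-TZVP less 5.8 kcal/mol, with a margin of 0.7 kcal/mol, as far as that span reaches from the median; it is the shift's spread that the margin measures: how near either level comes to the true value is another matter. Worked on this step, -44.7 kcal/mol less 5.8 kcal/mol makes -50.5 kcal/mol; the calculation at ωB97M-V/def2-TZVP has -51.7 kcal/mol, a gap of 1.2 kcal/mol, outside the margin.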